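`C/[CH:8]=[CH:5]\[CH:3]=[CH2:9].C/[N:4]=[CH:1]/c1ccoc1`

One position varies in this series: the group on C1 of the imine partner. Six groups are tried there: 3-furyl, cyclopropyl, propyl, ethyl, 4-pyridyl and 1,3-dioxolan-2-yl. The other partner stays the same throughout, the diene `C=C/C=C\C`, and the methyl group on N4 stays as well. How high is the barrier for each group, and what else changes from member to member along with it?

What do all six members share? The 3-furyl member can serve as the drawing: `C/[CH:8]=[CH:5]\[CH:3]=[CH2:9].C/[N:4]=[CH:1]/c1ccoc1>>C[C@@H:8]1[CH:5]=[CH:3][CH2:9][C@H:1](c2ccoc2)[N:4]1C`. Two bonds form: C9-C1 closes one side of the ring and C8-N4 closes the other, and the reacting atoms make up a ring of six atoms at the transition state. C1-N4 drops to a single bond, C9-C3 and C5-C8 each drop to a single bond, and C3-C5 rises to a double bond. The product of every member is a six-membered ring holding one nitrogen, with one carbon-carbon double bond left in it.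

Where does the variation sit? Each group hangs directly on C1, the carbon that takes up the new bond from C9, and C1 stands next to N4. All six members share the ring size and the nitrogen that takes up the second new bond, and they part only in the group. Read by the atom bound to C1, the groups sort themselves. Ethyl and propyl are open chains, joined through a methylene carbon. In the 3-furyl and 4-pyridyl groups, C1 is bound to a doubly bonded ring carbon, in a five-membered ring with one oxygen in the one case and a six-membered ring with one nitrogen in the other. The cyclopropyl group joins through a carbon of a three-membered ring. The 1,3-dioxolan-2-yl group joins through a ring carbon that bears both ring oxygens.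

How high is the climb, then? Energies are given in electronic energy at ωB97M-V/def2-TZVP//B3LYP-D3(BJ)/def2-SVP in the gas phase and a barrier is counted from the separated molecules, unless something else is named. The drawn member pairs with cyclopropyl: the barrier in electronic energy above the separated molecules at ωB97M-V/def2-TZVP//B3LYP-D3(BJ)/def2-SVP in the gas phase for the 3-furyl member, 29.6 kcal/mol, and that for the cyclopropyl member, 29.6 kcal/mol, are about the same. The two open chains come next: the barrier in electronic energy above the separated molecules at ωB97M-V/def2-TZVP//B3LYP-D3(BJ)/def2-SVP in the gas phase for the propyl member, 29.2 kcal/mol, and that for the ethyl member, 29.8 kcal/mol, are about the same. For the remaining pair, the barrier in electronic energy above the separated molecules at ωB97M-V/def2-TZVP//B3LYP-D3(BJ)/def2-SVP in the gas phase for the 4-pyridyl member, 28.4 kcal/mol, and that for the 1,3-dioxolan-2-yl member, 28.2 kcal/mol, are about the same. Across all six members the calculation finds a range of 1.6 kcal/mol between the lowest and the highest value of the barrier in electronic energy above the separated molecules at ωB97M-V/def2-TZVP//B3LYP-D3(BJ)/def2-SVP in the gas phase in the series.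

How far have the two new bonds come at the transition state, and does the group on C1 change that? The bond orders are of Wiberg's kind, in the IAO basis, at B3LYP-D3(BJ)/def2-SVP. The transition state is early in all six members. The bond at the substituted carbon comes next. In rising order of the share of its change in bond order that C9-C1 has made at the transition state: the cyclopropyl member, 24%, and the 3-furyl member, 25%, and the 4-pyridyl member, 26%, about the same; the ethyl member, 33%, and the propyl member, 33%, about the same; the 1,3-dioxolan-2-yl member, 40%. Its partner at the nitrogen is then the one to read: in rising order of the share of its change in bond order that C8-N4 has made at the transition state: the 1,3-dioxolan-2-yl member, 36%; the ethyl member, 44%, and the propyl member, 44%, about the same; the 3-furyl member, 52%, and the 4-pyridyl member, 52%, and the cyclopropyl member, 54%, about the same. How evenly do the two bonds share the work? In rising order of the synchronicity at the transition state: the cyclopropyl member, 0.61, and the 3-furyl member, 0.65, and the 4-pyridyl member, 0.66, about the same; the propyl member, 0.85, and the ethyl member, 0.86, about the same; the 1,3-dioxolan-2-yl member, 0.95. Within single members, at the transition state of the 3-furyl member, C8-N4 is further along than C9-C1, and at the transition state of the 1,3-dioxolan-2-yl member, C9-C1 and C8-N4 are about equally far along.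

Now the reaction energies. Starting again from the drawn member, the ring closure comes with a reaction energy of -31.3 kcal/mol in electronic energy between the separate, relaxed molecules of the two sides at ωB97M-V/def2-TZVP//B3LYP-D3(BJ)/def2-SVP in the gas phase for the 3-furyl member. Cyclopropyl has a reaction energy of -31.9 kcal/mol in electronic energy between the separate, relaxed molecules of the two sides at ωB97M-V/def2-TZVP//B3LYP-D3(BJ)/def2-SVP in the gas phase for the cyclopropyl member. Among the open chains, propyl shows a reaction energy of -31.8 kcal/mol in electronic energy between the separate, relaxed molecules of the two sides at ωB97M-V/def2-TZVP//B3LYP-D3(BJ)/def2-SVP in the gas phase for the propyl member, and ethyl shows a reaction energy of -31.4 kcal/mol in electronic energy between the separate, relaxed molecules of the two sides at ωB97M-V/def2-TZVP//B3LYP-D3(BJ)/def2-SVP in the gas phase for the ethyl member. The 4-pyridyl group brings a reaction energy of -32.5 kcal/mol in electronic energy between the separate, relaxed molecules of the two sides at ωB97M-V/def2-TZVP//B3LYP-D3(BJ)/def2-SVP in the gas phase for the 4-pyridyl member. With the 1,3-dioxolan-2-yl group comes a reaction energy of -34.8 kcal/mol in electronic energy between the separate, relaxed molecules of the two sides at ωB97M-V/def2-TZVP//B3LYP-D3(BJ)/def2-SVP in the gas phase for the 1,3-dioxolan-2-yl member. Does the reaction energy go along with the barrier here?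

Among the six members, in every pair that differs in both, the lower barrier in electronic energy above the separated molecules at ωB97M-V/def2-TZVP//B3LYP-D3(BJ)/def2-SVP in the gas phase goes with the lower reaction energy between the separate, relaxed molecules of the two sides; in one further pair the barrier differs though the reaction energy does not.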